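Two bonds have to be made and two broken in `C[C:3](N)([O:8]O)[CH2:6][CH3:5]>>C[C:3](N)([CH3:5])[CH2:6][O:8]O`: C3-C5 forms, C6-O8 forms, C6-C5 breaks and C3-O8 breaks. The steps classed with this one are steps that start from one molecule, taken from two public data sets and computed anew; they share one pattern of bonds with it: a carbon-carbon bond forms, a carbon-oxygen bond forms, a carbon-carbon bond breaks and a carbon-oxygen bond breaks. Of a structure only the changing bonds, and which of them have an atom in common, decide on membership; 10 non-hydrogen atoms is the largest member's size. The reactant `[CH3:5][CH2:6][C:3](C)(N)[O:8]O` is an acyclic molecule built around C3, a carbon that carries no hydrogen. C3 bears four groups: a methyl group, an amino group, a hydroperoxy group attached through O8, and an ethyl group attached through its methylene carbon C6, whose methyl carbon is C5. O8 bears the second oxygen of the hydroperoxy group, and that oxygen bears a hydrogen; C6 bears two hydrogens and C5 three. The reacting atoms C3 and C6 are neighbours, and the two groups on them trade places: the hydroperoxy group passes through O8 from C3 to C6, and the methyl group of C5 passes from C6 to C3. At the saddle point the reacting atoms C3, C5, C6 and O8 form a ring of four atoms. In the product `C[C:3]([CH3:5])(N)[CH2:6][O:8]O`, C3 now bears two methyl groups, the amino group and C6, while C6 is a methylene carbon bearing the hydroperoxy group through O8. Gas phase, electronic energies, barriers from the minimum at the reactant end of the path; the geometries come from B3LYP-D3(BJ)/def2-SVP. The barrier of this step: 89.6 kcal/mol at B3LYP-D3(BJ)/def2-SVP; 92.0 kcal/mol at ωB97M-V/def2-TZVP; the move, +2.4 kcal/mol. Eight of ten of the 95 steps of its class computed alike show a move between +1.5 kcal/mol and +8.1 kcal/mol, with a median of +4.9 kcal/mol: this step lies inside that span. Take the barrier at B3LYP-D3(BJ)/def2-SVP of a next step computed alike and add the median of its class; the barrier at ωB97M-V/def2-TZVP should lie within 3.4 kcal/mol of that: of the steps counted, eight of ten or more bear that out. This step's own barriers, 89.6 kcal/mol at B3LYP-D3(BJ)/def2-SVP and 92.0 kcal/mol at ωB97M-V/def2-TZVP, differ by 2.4 kcal/mol; the sum with the median, 94.5 kcal/mol, is 2.5 kcal/mol off, within the allowance; for this one step adding the median widens the miss. This step is itself among the 95 steps counted.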